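Start with the bonds in this step: `c1(cc(F)cc(C(=O)N(c2[c:5]c(cc(c2)-c2ccc(cc2)C(F)(F)F)[C@@H](C(=O)O)CC(C)C)C[CH:3]=[CH2:1])c1)F>>C(C(C)C)[C@H](C(O)=O)c1cc(-c2ccc(cc2)C(F)(F)F)cc2[c:5]1[C@H:3]([CH2:1])CN2C(c1cc(F)cc(c1)F)=O`. C3-C5 has to form, and the drawing shows no bond that breaks. C1-C3 falls to a single bond. As drawn, the step is a five-membered ring closure by an aryl radical on an allyl group.

What sits on the reacting atoms? You find C5 in the benzene ring that also bears the trifluoromethylphenyl group. One neighbour of C5 carries the nitrogen; the other carries the carbon with the carboxylic acid and the isobutyl chain. The nitrogen bears a difluorobenzoyl group and the allyl group. In that allyl group, a methylene links the nitrogen to C3, and C1 is the terminal methylene. Now count the new ring in the drawn product: the nitrogen, a methylene, a methine carbon and two carbons of the benzene ring make five members. And the unpaired electron? As drawn, it moves to C1, the methylene hanging off the new ring.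

How far apart are the two closing carbons at the transition state, and what has become of the double bond? The optimised structure has C3-C5 measuring 2.36 Å at the transition state, with C1-C3 at 1.34 Å at the saddle point. Set that beside C1-C3 of length 1.32 Å at the reactant end and C1-C3 at 1.49 Å at the end of the path. The new bond shows C3-C5 measuring 1.52 Å in the path's last minimum.

What is the barrier? For the energies, numbers mean gas-phase electronic energy, counted from the minimum at the start of the path. OrbMol v2 (a neural network potential) produced the energies and structures. The climb comes out as a barrier of 3.0 kcal/mol. And where does the step finish? The calculation closes it with a reaction energy that comes to -35.9 kcal/mol from the first minimum to the last. The path started from one starting conformer. The potential was built to copy ωB97M-V in def2-TZVPD.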